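`O=c1[nH]c[c:6]([NH2:9])[nH:5]1`

I start with the bonds. N9-H9 breaks. N5-H9 forms. C6-N5 breaks, and that opens the ring of the reactant. I write the whole step down as `O=c1[nH]c[c:6]([NH2:9])[nH:5]1>>O=C(/[NH+]=C\[C-:6]=[NH:9])[NH2:5]`.

Now the reactant, `O=c1[nH]c[c:6]([NH2:9])[nH:5]1`. It is a five-membered ring. C6 carries the amino group, and N9 is the nitrogen of that group. N5 is the ring nitrogen next to C6, and on its other side N5 is joined to the carbonyl carbon. H9 sits on N9.

Now the product, `O=C(/[NH+]=C\[C-:6]=[NH:9])[NH2:5]`. It is an open chain. N5 holds the former H9 and stays on the carbonyl carbon as the nitrogen of an amide group. N9 is drawn with a double bond to C6. C6 is drawn with a negative formal charge, and the other nitrogen of the old ring is drawn with a positive one.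

How does H9 get across? N9 and N5 are both bonded to C6. At the saddle point the reacting atoms H9, N9, C6 and N5 form a ring of four atoms. I take that as the shape of the step and move on.

The saddle point and the minima on both sides were optimised at B3LYP-D3(BJ)/def2-SVP in the gas phase. The other levels are single points on those geometries. I need a convention for what comes next: energies are given in electronic energy at B3LYP-D3(BJ)/def2-SVP in the gas phase, unless something else is named, and a barrier is counted from the minimum at the reactant end of the path.

My questions are these. How high is the barrier? How does it move when the level changes? What does the dispersion term do to it?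

I take the dispersion term to begin with. The calculation gives a plain result: at B3LYP-D3(BJ)/def2-SVP, in electronic energy, the D3(BJ) dispersion term moves the barrier, counted from the minimum at the reactant end of the path, by 0.0 kcal/mol, which counts as about the same.

Next level. Here, in electronic energy in the gas phase, the change from B3LYP-D3(BJ)/def2-SVP to M06-2X/def2-TZVP//B3LYP-D3(BJ)/def2-SVP raises the barrier, counted from the minimum at the reactant end of the path, by 1.4 kcal/mol.

Then the remaining level. The calculation finds that in electronic energy in the gas phase, the change from B3LYP-D3(BJ)/def2-SVP to ωB97M-V/def2-TZVP//B3LYP-D3(BJ)/def2-SVP moves the barrier, counted from the minimum at the reactant end of the path, by 0.2 kcal/mol, which counts as about the same.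

Now the barriers themselves, level by level. The calculation finds that the barrier in electronic energy above the minimum at the reactant end of the path in the gas phase, always with the saddle point and the minima on both sides as optimised at B3LYP-D3(BJ)/def2-SVP, comes to 72.7 kcal/mol at B3LYP-D3(BJ)/def2-SVP, 72.7 kcal/mol at B3LYP/def2-SVP, 74.1 kcal/mol at M06-2X/def2-TZVP and 73.0 kcal/mol at ωB97M-V/def2-TZVP.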